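What barrier and what transition state belong to the step `COC[NH2+:9][BH3-:7].COC[C:8](C)=[O:2]>>COC[NH:9][BH2:7].COC[C@@H:8](C)[OH:2]`? The forecaster saw the structures and the bonds that change, and every number of the calculation stayed hidden from it. The step drawn here, read from left to right, is a transfer of two hydrogens from an amine borane to a carbonyl group. Partner A is `[BH3-:7][NH2+:9]COC`, which bears H9, H7, B7 and N9, and partner B is `COC[C:8](C)=[O:2]`, which bears O2 and C8.

Read off the structures, H9 stands on N9 and H7 on B7, and B7 is bonded to N9. N9 also carries a methoxymethyl group. C8 carries a methyl group and a methoxymethyl group, and it is double-bonded to O2. In the product drawing the former H7 stands on C8 and the former H9 on O2, so H9-O2 and H7-C8 form while H9-N9 and B7-H7 break, and C8-O2 drops to a single bond.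

The forecaster reasoned that the methoxymethyl group on C8 should make C8 slightly more electrophilic and help the hydride arrive. It reasoned that the methoxymethyl group on N9 should make H9 more acidic and ease the proton transfer. The forecaster judged that the barrier would come out somewhat below that of an unsubstituted pair, and it argued that the reduction would still be slow because the cyclic arrangement would cost entropy. The forecaster reasoned that negative charge building on O2 should make O2 basic enough to accept the proton. The forecaster expected the hydride transfer to stand somewhat past the midpoint at the transition state, with H7-C8 still stretched. It expected the proton transfer to stay a little behind, with H9-O2 longer than its final value. It concluded that the transition state would lie roughly midway between reactant and product.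

Now the energy. The setting, unless another is named: free energy (harmonic, 1 M), ωB97M-V/def2-TZVP//B3LYP-D3(BJ)/def2-SVP, the gas phase, with a barrier measured from the complex of the two partners. The calculation gives a 17.6 kcal/mol barrier in free energy (harmonic, 1 M) above the complex of the two partners at ωB97M-V/def2-TZVP//B3LYP-D3(BJ)/def2-SVP in the gas phase. The blind forecast of 24.0 kcal/mol for the barrier in free energy (harmonic, 1 M) above the complex of the two partners at ωB97M-V/def2-TZVP//B3LYP-D3(BJ)/def2-SVP in the gas phase lies 6.4 kcal/mol over the calculated value. Next comes a reaction energy that comes to -13.4 kcal/mol in free energy (harmonic, 1 M) between the minima at the two ends of the path at ωB97M-V/def2-TZVP//B3LYP-D3(BJ)/def2-SVP in the gas phase.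

Then the geometry of the two transfers. The bond to O2 comes to H9-O2 measuring 0.97 Å at the product end of the path, and the optimised saddle point has H9-O2 measuring 1.32 Å at the transition state. The forecast of 1.40 Å for H9-O2 is 0.08 Å longer than the calculated value and counts as a hit. The bond to C8 comes to H7-C8 measuring 1.11 Å at the product end of the path, and the same saddle point has H7-C8 measuring 1.43 Å at the transition state. The forecast of 1.45 Å for H7-C8 is 0.02 Å longer than the calculated value and counts as a hit. Partner A starts out with H9-N9 measuring 1.03 Å at the reactant end of the path and B7-H7 measuring 1.23 Å. At the saddle point it has H9-N9 measuring 1.17 Å at the transition state and B7-H7 measuring 1.35 Å.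

By bond order is meant the Wiberg bond order in the IAO basis, by charge the IAO charge, at B3LYP-D3(BJ)/def2-SVP. Between the partners, partner A has given up 0.21 e of charge at the transition state, and partner B has taken up 0.21 e of charge at the transition state. On the frontier orbitals, the gap from the HOMO of partner B to the LUMO of partner A at B3LYP-D3(BJ)/def2-SVP, 7.2 eV, is larger than the gap from the HOMO of partner A to the LUMO of partner B at B3LYP-D3(BJ)/def2-SVP, 6.6 eV. On the cost of reshaping the partners, the electronic distortion energy of partner B at B3LYP-D3(BJ)/def2-SVP in the gas phase, 15.5 kcal/mol, is smaller than that of partner A, 22.9 kcal/mol. The same geometry carries an electronic interaction energy of -36.5 kcal/mol between the two distorted partners at the transition state at B3LYP-D3(BJ)/def2-SVP in the gas phase.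

The bond order of H9-N9 at the transition state, 0.56, and that of B7-H7, 0.55, are about the same. Beside them stand H9-O2 with a bond order of 0.33 at the transition state and H7-C8 with a bond order of 0.38. Between the heavy atoms stand C8-O2 with a bond order of 1.35 and B7-N9 with a bond order of 0.92.

How far along is the step at its saddle point? Along the path the bonds change in one stage. H9-O2 has made 34% of its change in bond order at the transition state, and H7-C8 has made 41% of its change in bond order. H9-N9 has made 34% of its change in bond order, and B7-H7 has made 44% of its change in bond order. By bond order the hydride transfer thus stands short of the midpoint, not somewhat past it as the forecaster expected. The four forming and breaking bonds have made 38% of their change in bond order on average. The blind forecast that the transition state would be central does not hold: the saddle point is early.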